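The forecaster thought of a cyclic array of six atoms the moment these structures went up on our board. Here they are, as we draw them: `Fc1cccc(/[CH:7]=[CH:1]/[O:2][CH2:9][C:6]#[CH:5])c1>>Fc1cccc([C@@H:7]([CH:5]=[C:6]=[CH2:9])[CH:1]=[O:2])c1`. The step drawn here, read from left to right, is a propargyl Claisen-type [3,3]-sigmatropic rearrangement to an allene.

Let us walk along the left side slowly, with the marker in hand. C7 carries the fluorinated ring and stands doubly bonded to C1. C1 holds O2, O2 holds C9, and C9 holds C6, which is triply bonded to the terminal C5. On the right side C7 carries the ring, the aldehyde carbon C1 and C5, and the chain ends in the allene C5, C6, C9. So we can mark the changes in coloured ink. C7-C5 forms and O2-C9 breaks. C1-O2 rises to a double bond and C7-C1 drops to a single bond. C6-C5 goes from a triple to a double bond, and C9-C6 rises to a double bond. The ring that closes at the transition state holds six atoms: C7, C1, O2, C9, C6 and C5.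

Now we follow the forecaster's reasoning, with the structures alone in front of it. The forecaster expected O2-C9 to be stretched well beyond a normal single bond at the transition state. C7-C5 should be longer still. The forecaster reasoned that both distances would sit roughly midway between their reactant and product values, and that the transition state would be central.

For the height of the climb there was a second line of thought. The forecaster reasoned that a strong carbon-oxygen sigma bond and the alkyne pi system would have to be disrupted before the carbonyl and the new carbon-carbon bond would be complete. The aryl ring on C7 was thought to help a little. C7 should carry some radical- or allyl-like character, and the ring should spread it out. The meta fluorine should change that very little. The forecaster judged that approach of C7 to the linear, unsubstituted C5 would be easy, and that bending the alkyne toward the allene geometry would cost something. The forecaster concluded with a single figure for the barrier.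

Now we turn to the calculation, and we begin at the saddle point, which has a single imaginary frequency of 488i cm-1. What moves there? O2-C9 makes up 62% of the stretching of the two forming and breaking bonds in the imaginary mode, while C7-C5 makes up 38% of the stretching of the two forming and breaking bonds in the imaginary mode.

We take the distances one bond at a time. For the carbon-oxygen bond, the optimised structures have O2-C9 measuring 1.42 Å at the reactant end of the path and O2-C9 measuring 1.84 Å at the transition state. The forecast of 1.98 Å for O2-C9 was 0.14 Å too long, which counts as a hit. On the new carbon-carbon bond we write down C7-C5 measuring 1.51 Å at the product end of the path and C7-C5 measuring 2.24 Å at the transition state. The forecast of 2.25 Å for C7-C5 was 0.01 Å too long, which counts as a hit.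

Next we put the electrons on the board. The bond orders are of Wiberg's kind, in the IAO basis and the charges are IAO charges, at B3LYP-D3(BJ)/def2-SVP. We start with the two atoms that part, and O2 appears as O2 with a charge of -0.31 e at the reactant end of the path, then O2 with a charge of -0.39 e at the transition state. Its partner is C9 with a charge of -0.05 e at the reactant end of the path, then C9 with a charge of -0.12 e at the transition state. The two atoms that meet come next, with C7 with a charge of -0.20 e at the reactant end of the path and C7 with a charge of -0.17 e at the transition state. Across from it we have C5 with a charge of -0.20 e at the reactant end of the path and C5 with a charge of -0.16 e at the transition state.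

Let us go round the ring at the saddle point. The two bonds we marked in red carry a bond order of 0.49 for O2-C9 and a bond order of 0.30 for C7-C5. On the oxygen side we write a bond order of 1.39 for C1-O2 and a bond order of 1.44 for C7-C1. On the alkyne side we write a bond order of 1.37 for C9-C6 and a bond order of 2.46 for C6-C5. How far along the path does that put us? O2-C9 has made 48% of its change in bond order, and C7-C5 has made 30% of its change in bond order. On average the two forming and breaking bonds stand at 39% of their change in bond order. The blind forecast that the transition state would be central does not hold: this is an early transition state.

That leaves the energies, and we fix the convention on the corner of the board: energies are given in free energy (low modes after Grimme, 1 atm) at ωB97M-V/def2-TZVP//B3LYP-D3(BJ)/def2-SVP in the gas phase, unless something else is named, and a barrier is counted from the reactant at its lowest located minimum. Across the whole step the calculation arrives at a reaction energy in free energy (low modes after Grimme, 1 atm) between the separate, relaxed molecules of the two sides at ωB97M-V/def2-TZVP//B3LYP-D3(BJ)/def2-SVP in the gas phase that comes to -20.8 kcal/mol. What does a surrounding medium do to the climb? Going from the gas phase to a conductor-like polarizable continuum model of toluene at B3LYP-D3(BJ)/def2-SVP, in electronic energy, moves the barrier, counted from the reactant at its lowest located minimum, by 0.5 kcal/mol, which counts as about the same. Going from the gas phase to the SMD (solvation model based on density) continuum model of toluene at B3LYP-D3(BJ)/def2-SVP, in electronic energy, moves the barrier, counted from the reactant at its lowest located minimum, by 0.2 kcal/mol, which counts as about the same. Going from the gas phase to a conductor-like polarizable continuum model of acetonitrile at B3LYP-D3(BJ)/def2-SVP, in electronic energy, moves the barrier, counted from the reactant at its lowest located minimum, by 0.9 kcal/mol, which counts as about the same. Going from the gas phase to the SMD (solvation model based on density) continuum model of acetonitrile at B3LYP-D3(BJ)/def2-SVP, in electronic energy, raises the barrier, counted from the reactant at its lowest located minimum, by 1.1 kcal/mol.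

And how high is the climb itself? On the geometries optimised at B3LYP-D3(BJ)/def2-SVP, the saddle point's and those of the minima on both sides, the barrier in free energy (low modes after Grimme, 1 atm) above the reactant at its lowest located minimum in the gas phase comes to 25.6 kcal/mol at B3LYP-D3(BJ)/def2-SVP, 26.1 kcal/mol at B3LYP/6-31G(d), 24.0 kcal/mol at B3LYP-D3(BJ)/def2-TZVP, 30.5 kcal/mol at ωB97X-D/def2-TZVP and 29.8 kcal/mol at ωB97M-V/def2-TZVP. The blind forecast of 31.0 kcal/mol for the barrier in free energy (low modes after Grimme, 1 atm) above the reactant at its lowest located minimum at ωB97M-V/def2-TZVP//B3LYP-D3(BJ)/def2-SVP in the gas phase was 1.2 kcal/mol too high, which counts as a hit.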